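`O=[C:6]=[C:1](Cl)Cl.FC(F)[C:8]#[C:7]C(F)(F)F`

The position that varies in this series is the group on C8 of the alkyne, and four groups are tried there: difluoromethyl, isobutyl, ethyl and cyanomethyl. Every member starts from the same ketene, `O=C=C(Cl)Cl`. The alkyne partner of the difluoromethyl member is `FC(F)C#CC(F)(F)F`, and the isobutyl, ethyl and cyanomethyl alkynes are `CC(C)CC#CC(F)(F)F`, `CCC#CC(F)(F)F` and `N#CCC#CC(F)(F)F`. The reaction, drawn here for the difluoromethyl member, is `O=[C:6]=[C:1](Cl)Cl.FC(F)[C:8]#[C:7]C(F)(F)F>>O=[C:6]1[C:1](Cl)(Cl)[C:8](C(F)F)=[C:7]1C(F)(F)F`. The labels on the reacting atoms are the same in all four members. C6 is the carbonyl carbon of the ketene and C1 is the carbon that bears both chlorine atoms. C7 is the alkyne carbon that bears the trifluoromethyl group, and C8 is the alkyne carbon that bears the varied group.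

Two bonds form, C1-C8 and C6-C7, so the ring runs through C1, C6, C7 and C8. In the same step C1-C6 drops to a single bond, and C7-C8, drawn triple in the alkyne, stands double in the product. No atom is lost: everything in the two partners reappears in the product. That product, for the difluoromethyl member `O=C1C(C(F)(F)F)=C(C(F)F)C1(Cl)Cl`, contains a four-membered ring with a carbonyl group and a dichlorinated carbon in it.

What differs between the members can be read off the drawings. The varied group is attached directly to one end of the new bond C1-C8, while C6-C7 forms at the neighbouring alkyne carbon. Two groupings are possible. By the atom attached to C8, three members belong together: the isobutyl, ethyl and cyanomethyl groups all present a methylene end there, whereas in the difluoromethyl group that carbon bears two fluorine atoms and one hydrogen. By the elements in the group, the pairs are different. The ethyl and isobutyl groups consist of carbon and hydrogen alone, the cyanomethyl group has a cyano group on its methylene carbon, and the difluoromethyl group has its fluorine atoms. The ethyl and isobutyl groups also differ from each other in their carbon skeleton, which branches in the isobutyl group.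

Three questions are open. How high is the climb to the transition state in each member? Which other quantity changes from member to member along with that climb? And how do the two new bonds share the work of the reaction?

Energies are given in electronic energy at ωB97M-V/def2-TZVP//B3LYP-D3(BJ)/def2-SVP in the gas phase and a barrier is counted from the complex of the two partners, unless something else is named. For the four alkynes, in rising order of the barrier in electronic energy above the complex of the two partners at ωB97M-V/def2-TZVP//B3LYP-D3(BJ)/def2-SVP in the gas phase: the ethyl member, 20.3 kcal/mol, and the isobutyl member, 20.4 kcal/mol, about the same; the cyanomethyl member, 26.6 kcal/mol, and the difluoromethyl member, 27.4 kcal/mol, about the same. The series spans a range of 7.1 kcal/mol between the lowest and the highest value of the barrier in electronic energy above the complex of the two partners at ωB97M-V/def2-TZVP//B3LYP-D3(BJ)/def2-SVP in the gas phase in the series.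

Does the reaction energy change from member to member along with these barriers? The calculation gives a reaction energy of -51.7 kcal/mol in electronic energy between the minima at the two ends of the path at ωB97M-V/def2-TZVP//B3LYP-D3(BJ)/def2-SVP in the gas phase for the difluoromethyl member. Beside it stands a reaction energy of -52.7 kcal/mol in electronic energy between the minima at the two ends of the path at ωB97M-V/def2-TZVP//B3LYP-D3(BJ)/def2-SVP in the gas phase for the isobutyl member. Then comes a reaction energy of -53.3 kcal/mol in electronic energy between the minima at the two ends of the path at ωB97M-V/def2-TZVP//B3LYP-D3(BJ)/def2-SVP in the gas phase for the ethyl member. The fourth value is a reaction energy of -52.1 kcal/mol in electronic energy between the minima at the two ends of the path at ωB97M-V/def2-TZVP//B3LYP-D3(BJ)/def2-SVP in the gas phase for the cyanomethyl member.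

The geometry of the saddle point is the next quantity to ask about. What distances separate the atoms of the two new bonds in each member? C1-C8 at the transition state of the difluoromethyl member, 2.94 Å, is longer than C6-C7, 1.85 Å, and C6-C7 at the transition state of the isobutyl member, 1.89 Å, is shorter than C1-C8, 2.94 Å. C6-C7 at the transition state of the ethyl member, 1.87 Å, is shorter than C1-C8, 2.91 Å, and C6-C7 at the transition state of the cyanomethyl member, 1.85 Å, is shorter than C1-C8, 2.95 Å.

Distances alone leave open how much of each bond exists at that point, and bond orders address this. The bond orders are of Wiberg's kind, in the IAO basis, at B3LYP-D3(BJ)/def2-SVP. Which of the two new bonds has come further in each member? C6-C7 is further along than C1-C8 at the transition state of the difluoromethyl member, and C6-C7 is further along than C1-C8 at the transition state of the isobutyl member. C6-C7 is further along than C1-C8 at the transition state of the ethyl member, and C6-C7 is further along than C1-C8 at the transition state of the cyanomethyl member.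

Where on the path does the saddle point lie? The transition state is early in all four members. How far have the two new bonds come when they are counted as a pair? On average the two forming bonds stand at 27% of their change in bond order at the transition state of the difluoromethyl member, and on average the two forming bonds stand at 23% of their change in bond order at the transition state of the isobutyl member. On average the two forming bonds stand at 25% of their change in bond order at the transition state of the ethyl member, and on average the two forming bonds stand at 27% of their change in bond order at the transition state of the cyanomethyl member.

How evenly do the two bonds change? The optimised structures yield a synchronicity of 0.41 at the transition state of the difluoromethyl member and a synchronicity of 0.32 at the transition state of the isobutyl member. Beside these stand a synchronicity of 0.34 at the transition state of the ethyl member and a synchronicity of 0.38 at the transition state of the cyanomethyl member.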